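`C[CH2:6][O:8]/[CH:5]=[N:7]/N`

Take C6-N7, the bond you have to make, and C6-O8, the bond you have to break, and find both atom pairs in this reaction: `C[CH2:6][O:8]/[CH:5]=[N:7]/N>>C[CH2:6][N:7](N)[CH:5]=[O:8]`. This step is classed by the bonds that change in it: a carbon-nitrogen bond forms, a carbon-oxygen bond breaks, a carbon-oxygen single bond becomes a double bond and a carbon-nitrogen double bond becomes a single bond; the other members are steps that start from one molecule, taken from two public data sets and computed anew, that share this pattern. Membership goes by the changing bonds and by which of them share an atom, not by what else the molecule bears; the largest member has 9 non-hydrogen atoms.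

What do you have in front of you on the left? One open-chain molecule, with no ring anywhere in it. C5 carries one hydrogen, a double bond to N7 and a single bond to O8. O8 links C5 to an ethyl group, and C6 is the methylene end of that ethyl group, bearing two hydrogens and the methyl group. N7 bears an amino group beside its double bond to C5, and it has no bond to C6 on this side of the arrow. Which group has to change its place? The ethyl group, from O8 to N7, within the one molecule and with no partner. At the saddle point the reacting atoms C5, N7, C6 and O8 form a ring of four atoms. What is new on the right? C5 now heads a formyl group, with its double bond to O8. N7 bears three groups: the ethyl group through the new bond C6-N7, the amino group and that formyl group.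

The geometries come from B3LYP-D3(BJ)/def2-SVP; the barriers, electronic energies in the gas phase, count from the minimum at the reactant end of the path. At B3LYP-D3(BJ)/def2-SVP this step's barrier is 55.0 kcal/mol, at ωB97M-V/def2-TZVP 58.6 kcal/mol: a move by +3.6 kcal/mol. Among the 50 steps of its class computed alike the median move is +1.5 kcal/mol; between +0.1 kcal/mol and +4.7 kcal/mol lie eight of ten: this step lies inside that span. A median move of +1.5 kcal/mol is less than the scatter around it: the allowance counts for more than the median; for a next step computed alike expect the barrier at ωB97M-V/def2-TZVP within 3.2 kcal/mol of its barrier at B3LYP-D3(BJ)/def2-SVP plus the class's median: of the steps counted, eight of ten or more bear that out. Taken as it is, this step's barrier at B3LYP-D3(BJ)/def2-SVP misses the one at ωB97M-V/def2-TZVP by 3.6 kcal/mol; adding the median gives 56.5 kcal/mol and leaves 2.1 kcal/mol: within the allowance. This step is one of the 50 steps counted.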